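The step is drawn as `CC[C:7]#[N+:5][CH2-:6].COC(OC)[C:8]#[C:4]C>>CC[C:7]1=[N:5][CH2:6][C:8](C(OC)OC)=[C:4]1C`, and the place to begin is with the groups that stand on the reacting atoms. On the left, C7 carries an ethyl group and is joined by a triple bond to N5, which bears the positive formal charge. N5 also holds C6, a methylene end bearing the negative formal charge. In the other molecule, C8 and C4 are the two carbons of the triple bond: C8 carries a dimethoxymethyl group, a carbon with two methoxy groups, and C4 carries a methyl group.

The drawn product holds a five-membered ring. Two bonds form, C7-C4 and C6-C8. C4-C8 and C7-N5 are each drawn triple on the left and double on the right. C7 and C6 end up as ring atoms with N5 between them, while C4 and C8 stand side by side, still bonded to each other. N5 and C6 are drawn uncharged on the right. As drawn, from left to right, this step is a 1,3-dipolar cycloaddition of a nitrile ylide to an alkyne.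

What follows is limited to this one step and to what the calculation shows for it. Two conventions apply throughout. By bond order is meant the Wiberg bond order in the IAO basis, by charge the IAO charge. The level here is B3LYP-D3(BJ)/def2-SVP in the gas phase and the kind of energy electronic energy, save where another is named; a barrier is measured from the complex of the two partners.

The drawing leaves the course of the path open at C7-C4 and C6-C8, and three matters need the calculation. Where does the transition state lie? The transition state is reached at 29% of the stretch of the path in which the bonds change. How is that position to be judged from the forming bonds C7-C4 and C6-C8? Early or late is judged here by the bond orders: on average the two forming bonds have come 18% of their way at the transition state (early under 40%, late over 60%), which makes it early; the place on the way, in per cent of the stretch, is a second measure. How high does the transition state stand above the complex? The calculation arrives at a barrier above the complex of the two partners, in electronic energy at B3LYP-D3(BJ)/def2-SVP in the gas phase that comes to 12.5 kcal/mol. Beside that figure stands a barrier above the complex of the two partners, in electronic energy at ωB97M-V/def2-TZVP//B3LYP-D3(BJ)/def2-SVP in the gas phase that comes to 12.7 kcal/mol. Along the path the bonds change in one stage.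

Attention along the path belongs on C7 and C4, and on C6 and C8: the point at 51% of the stretch of the path in which the bonds change has an electronic energy at B3LYP-D3(BJ)/def2-SVP in the gas phase of 4.9 kcal/mol above the complex of the two partners, with 2.25 Å for C7-C4 (bond order 0.47), 2.17 Å for C6-C8 (0.50). C6 and C8, with C7 and C4, remain the atoms to look at: the point at 98% of that stretch has an energy of -56.4 kcal/mol, with 1.69 Å for C7-C4 (bond order 0.97), 1.55 Å for C6-C8 (0.98). The point at 98% of that stretch is not the path's end: its energy stands 30.4 kcal/mol above the minimum at the product end of the path. The calculation gives a -86.8 kcal/mol reaction energy between the minima at the two ends of the path, in electronic energy at B3LYP-D3(BJ)/def2-SVP in the gas phase.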